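Take the structures as drawn: `FC(F)(F)c1ccc(-[c:9]2[n:2][n:3][cH:4][n:6][n:8]2)cc1.C[C:10]#[CH:5]>>C[C:10]1=[CH:5][C@@H:4]2[N:3]=[N:2][C@@:9]1(c1ccc(C(F)(F)F)cc1)[N:8]=[N:6]2`. C9 carries the aryl ring, with its trifluoromethyl group in the para position. C4, the other carbon of the six-membered ring, carries a hydrogen, and N2, N3, N6 and N8 fill the remaining ring positions. On the alkyne, C10 bears the methyl group and C5 bears a hydrogen. Two bonds form: C9-C10 and C4-C5. The carbon with the aryl ring thus meets the carbon with the methyl group, and the two carbons with hydrogens meet each other. In the product, N2-N3 and N8-N6 each rise to a double bond, and C10-C5 is drawn double.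

As drawn, from left to right, this step is a Diels-Alder reaction of an azine with an alkyne.

What has to be known before any barrier is trusted? The saddle point and the minima on both sides were optimised at B3LYP-D3(BJ)/def2-SVP, and every other level here is a single point on those geometries. How high is the barrier at the geometry's own level? What does each other level give? How far does each stand from the reference?

Here the level is B3LYP-D3(BJ)/def2-SVP in the gas phase, energies are told in electronic energy and a barrier is measured from the separated molecules, save where something else is named. The starting value is a 12.7 kcal/mol barrier above the separated molecules, in electronic energy at B3LYP-D3(BJ)/def2-SVP in the gas phase.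

Does that number stand alone? Next comes a 14.2 kcal/mol barrier above the separated molecules, in electronic energy at M06-2X/6-31G(d)//B3LYP-D3(BJ)/def2-SVP in the gas phase. Another single point shows a 9.7 kcal/mol barrier above the separated molecules, in electronic energy at PBE0-D3(BJ)/def2-SVP//B3LYP-D3(BJ)/def2-SVP in the gas phase. The same family with its other basis set shows an 11.7 kcal/mol barrier above the separated molecules, in electronic energy at PBE0-D3(BJ)/def2-TZVP//B3LYP-D3(BJ)/def2-SVP in the gas phase. Two levels remain to be checked. One brings a 16.2 kcal/mol barrier above the separated molecules, in electronic energy at ωB97X-D/def2-SVP//B3LYP-D3(BJ)/def2-SVP in the gas phase. The other brings an 18.6 kcal/mol barrier above the separated molecules, in electronic energy at ωB97X-D/def2-TZVP//B3LYP-D3(BJ)/def2-SVP in the gas phase.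

Does the product side need the same check? The reference value is a reaction energy of -35.9 kcal/mol between the separate, relaxed molecules of the two sides, in electronic energy at B3LYP-D3(BJ)/def2-SVP in the gas phase. The list of single points opens with a reaction energy of -39.4 kcal/mol between the separate, relaxed molecules of the two sides, in electronic energy at M06-2X/6-31G(d)//B3LYP-D3(BJ)/def2-SVP in the gas phase. Then stands a reaction energy of -45.0 kcal/mol between the separate, relaxed molecules of the two sides, in electronic energy at PBE0-D3(BJ)/def2-SVP//B3LYP-D3(BJ)/def2-SVP in the gas phase. The next entry is a reaction energy of -42.1 kcal/mol between the separate, relaxed molecules of the two sides, in electronic energy at PBE0-D3(BJ)/def2-TZVP//B3LYP-D3(BJ)/def2-SVP in the gas phase. The calculation continues with a reaction energy of -38.8 kcal/mol between the separate, relaxed molecules of the two sides, in electronic energy at ωB97X-D/def2-SVP//B3LYP-D3(BJ)/def2-SVP in the gas phase. The list closes with a reaction energy of -35.2 kcal/mol between the separate, relaxed molecules of the two sides, in electronic energy at ωB97X-D/def2-TZVP//B3LYP-D3(BJ)/def2-SVP in the gas phase.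

That leaves the question of distance, taken level by level for the barrier. With B3LYP-D3(BJ)/def2-SVP as the reference, M06-2X/6-31G(d)//B3LYP-D3(BJ)/def2-SVP gives a barrier, counted from the separated molecules, that is 1.5 kcal/mol higher, in electronic energy in the gas phase. What of the next one? With B3LYP-D3(BJ)/def2-SVP as the reference, PBE0-D3(BJ)/def2-SVP//B3LYP-D3(BJ)/def2-SVP gives a barrier, counted from the separated molecules, that is 3.0 kcal/mol lower, in electronic energy in the gas phase. And its partner? With B3LYP-D3(BJ)/def2-SVP as the reference, PBE0-D3(BJ)/def2-TZVP//B3LYP-D3(BJ)/def2-SVP moves the barrier, counted from the separated molecules, by no more than 1.0 kcal/mol, in electronic energy in the gas phase: the two values count as about the same. Two shifts are still open. With B3LYP-D3(BJ)/def2-SVP as the reference, ωB97X-D/def2-SVP//B3LYP-D3(BJ)/def2-SVP gives a barrier, counted from the separated molecules, that is 3.5 kcal/mol higher, in electronic energy in the gas phase. The final one remains to be stated. With B3LYP-D3(BJ)/def2-SVP as the reference, ωB97X-D/def2-TZVP//B3LYP-D3(BJ)/def2-SVP gives a barrier, counted from the separated molecules, that is 5.9 kcal/mol higher, in electronic energy in the gas phase.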